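Which bonds change in this step, and how high is its barrier?

Start with the groups on the reacting atoms, reading them off the reaction as drawn: `C[C:1]#[N+:6][C-:3](c1ccccc1)[CH:5]=[CH2:2]>>C[C:1]1=[N:6][C:3](c2ccccc2)=[CH:5][CH2:2]1`. As drawn, from left to right, this step is a 1,5-electrocyclisation of a C-vinyl nitrile ylide.

The reactant, `[CH2:2]=[CH:5][C-:3]([N+:6]#[C:1]C)c1ccccc1`, is an open chain of five reacting atoms, which run C1, N6, C3, C5, C2. C1 carries a methyl group and no hydrogen, and it has a triple bond to N6. N6 bears the formal positive charge and is joined by a single bond to C3. C3 bears the formal negative charge and carries two groups beyond N6: a phenyl group and the vinyl group. The vinyl group's inner carbon is C5, with one hydrogen, and its outer carbon is C2, a methylene end with two hydrogens. The chain therefore ends in two carbons, C1 and C2, and these are the atoms that become bonded.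

C1-C2 forms, and it is the one new bond of the step. C5-C2 drops to a single bond, and C3-C5 rises to a double bond, so the carbon-carbon double bond of the vinyl group now lies between C3 and C5. C1-N6, a triple bond in the reactant, is a double bond in the product. The bonds to the methyl and phenyl groups stand as drawn on both sides.

The product, `C[C:1]1=[N:6][C:3](c2ccccc2)=[CH:5][CH2:2]1`, is a five-membered ring with one nitrogen in it, and it carries no formal charges. C2 is now a methylene group inside the ring, bonded to C1 and C5.

Electronic energies in the gas phase, barriers from the reactant at its lowest located minimum; both levels on geometries from B3LYP-D3(BJ)/def2-SVP. The barrier of this step: 11.6 kcal/mol at M06-2X/def2-TZVP; 9.0 kcal/mol at ωB97M-V/def2-TZVP; the move, -2.6 kcal/mol. Eight of ten of the 66 steps of its class computed alike show a move between -3.2 kcal/mol and -2.6 kcal/mol, with a median of -2.8 kcal/mol: this step lies at the upper edge of that span. Add the class's median to a barrier at M06-2X/def2-TZVP: in eight of ten or more of these steps the sum lay within 0.4 kcal/mol of the barrier at ωB97M-V/def2-TZVP; on a next step of the class allow for as much. On this step itself 11.6 kcal/mol with the median added gives 8.8 kcal/mol, 0.2 kcal/mol from the 9.0 kcal/mol at ωB97M-V/def2-TZVP: within that allowance; taken as it is, the barrier at M06-2X/def2-TZVP misses that at ωB97M-V/def2-TZVP by 2.6 kcal/mol; this step is one of the 66 steps counted.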